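`CN[C:1](=O)/[C:5]([OH:3])=[CH:4]/O`

The bond to be made is C1-C4 and the bond to be broken is C1-C5, in the reaction `CN[C:1](=O)/[C:5]([OH:3])=[CH:4]/O>>[H]/[O+:3]=[C-:5]\[CH:4](O)[C:1](=O)NC`. This step is classed by the bonds that change in it: a carbon-carbon bond forms, a carbon-carbon bond breaks, a carbon-oxygen single bond becomes a double bond and a carbon-carbon double bond becomes a single bond; the other members are steps that start from one molecule, taken from a public data set and computed anew, that share this pattern. Membership goes by the changing bonds and by which of them share an atom, not by what else the molecule bears; the largest member has 10 non-hydrogen atoms.

What is the reactant? It is a single open-chain molecule built on a carbon-carbon double bond between C5 and C4, with a hydroxyl group on each of these two carbons. C4 also bears one hydrogen. C5 bears the hydroxyl oxygen O3 and the carbonyl carbon C1 of an amide group, whose nitrogen carries a methyl group and one hydrogen.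

What happens at the reacting atoms? C1 exchanges its carbon partner: C1-C5 breaks and C1-C4 forms. C5-C4 drops to a single bond, and C5-O3 rises to a double bond. At the saddle point C1, C4 and C5 form a three-membered ring, and O3 lies outside it.

What is new in the product? C4 is now a saturated carbon with four partners: one hydrogen, its hydroxyl group, the amide carbon C1 and C5. C5 has two partners alone, C4 and O3, and is drawn with a formal negative charge. O3 bears its hydrogen and is drawn with a formal positive charge.

Measured from the minimum at the reactant end of the path, the two barriers share one level, B3LYP-D3(BJ)/def2-SVP, which also gave geometries and harmonic frequencies; the gas counts as ideal, 1 atm, 298.15 K; in this class one molecule passes through the saddle point. From electronic to Gibbs free energy a barrier adds three changes: zero-point energy, thermal enthalpy, and entropy times minus the temperature.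

In electronic energy the barrier is 69.1 kcal/mol, in free energy 68.0 kcal/mol: this step's correction comes to -1.1 kcal/mol. Among 65 steps of this class the correction runs from -2.2 kcal/mol to -0.6 kcal/mol in four cases of five, with -1.3 kcal/mol as its median; the step told here lies inside that range.

To estimate a further step of this class, take 1.3 kcal/mol off its electronic barrier and expect to be within 0.9 kcal/mol, as for at least four in five counted steps. For this step the median correction gives 67.8 kcal/mol, the computed barrier 68.0 kcal/mol: a gap of 0.2 kcal/mol, inside the margin.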